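The question: for the step `C[C:9](/[CH:3]=[CH:6]/c1ccccn1)=[N+:5]=[N-:2]>>C[C:9]1=[CH:3][C@H:6](c2ccccn2)[N:2]=[N:5]1`, which bonds change, where on the path does the transition state lie, and how high is the barrier?

One bond has to be made, C6-N2, and no bond has to be broken as drawn. In the reactant `C[C:9](/[CH:3]=[CH:6]/c1ccccn1)=[N+:5]=[N-:2]`, N2 is the terminal nitrogen of the diazo unit and carries the formal negative charge, N5 is the central nitrogen and carries the formal positive charge, and C9 bears the methyl group. C9 is joined to C3, and C3 is joined by the drawn double bond to C6, which bears the pyridine ring. The chain N2, N5, C9, C3, C6 therefore has two open ends, and joining N2 to C6 closes it. The new ring of the product `C[C:9]1=[CH:3][C@H:6](c2ccccn2)[N:2]=[N:5]1` has five atoms. In that drawing C6 holds one hydrogen and the pyridine ring, and both formal charges are gone. The drawing also changes elsewhere: C6-C3 and C9-N5 each drop to a single bond, and C3-C9 rises to a double bond. N5-N2 is drawn double on both sides.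

The step drawn here, read from left to right, is a 1,5-electrocyclisation of a vinyldiazo compound to a 3H-pyrazole. Along the path the bonds change in one stage.

The drawings alone leave the place and the height of the transition state open. For the numbers on this path, here the level is B3LYP-D3(BJ)/def2-SVP in the gas phase, energies are told in electronic energy and a barrier is measured from the minimum at the reactant end of the path, save where something else is named. For the bonds, by bond order is meant the Wiberg bond order in the IAO basis, by charge the IAO charge.

Where does the transition state lie? The transition state lies at 34% of the stretch of the path in which the bonds change. The bond to read at this place is C6-N2: the point at 34% of the stretch of the path in which the bonds change has an electronic energy at B3LYP-D3(BJ)/def2-SVP in the gas phase of 23.1 kcal/mol above the minimum at the reactant end of the path, with 2.25 Å for C6-N2 (bond order 0.39).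

How far has C6-N2 come at the transition state? At the transition state the forming bond stands at 34% of its change in bond order; under 40% counts as early and over 60% as late, so it is early; the per cent of the stretch measures something else, the place on the way.

How high is the barrier? The climb comes to a barrier of 23.1 kcal/mol at B3LYP-D3(BJ)/def2-SVP in the gas phase, in electronic energy, above the minimum at the reactant end of the path. Beside it stands a barrier of 23.3 kcal/mol at ωB97M-V/def2-TZVP//B3LYP-D3(BJ)/def2-SVP in the gas phase, in electronic energy, above the minimum at the reactant end of the path.

Then N2 and C6 are the atoms to read once more: the point at 97% of the stretch of the path in which the bonds change has an electronic energy at B3LYP-D3(BJ)/def2-SVP in the gas phase of 5.9 kcal/mol above the minimum at the reactant end of the path, with 1.54 Å for C6-N2 (bond order 0.95).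

At 97% of that stretch the path is not yet at its end: the energy there lies 7.7 kcal/mol above the minimum at the product end of the path. The calculation gives a -1.8 kcal/mol reaction energy at B3LYP-D3(BJ)/def2-SVP in the gas phase, in electronic energy, between the minima at the two ends of the path. B3LYP-D3(BJ)/def2-SVP puts this step's reaction energy too high: on the same geometries ωB97M-V/def2-TZVP gives -12.1 kcal/mol.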